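`CC[N+:7](=[CH2:3])[C-:4](C#N)[C:9](CC(C)C)=[O:8]`

The bonds to make and change lie among the atoms C3, N7, C4, C9 and O8 of this drawing: `CC[N+:7](=[CH2:3])[C-:4](C#N)[C:9](CC(C)C)=[O:8]>>CC[N:7]1[CH2:3][O:8][C:9](CC(C)C)=[C:4]1C#N`. As drawn, from left to right, this step is a ring closure of an acyl azomethine ylide to a 4-oxazoline. The starting molecule has a formal plus charge on N7 and a formal minus charge on C4. N7 bears an ethyl group and is double-bonded to C3, a methylene end. C4, also bonded to N7, bears the cyano group and is joined to C9. C9 is a ketone carbon: it is double-bonded to O8 and carries an isobutyl group. Along the chain the five atoms run C3, N7, C4, C9, O8, with C3 and O8 at the two ends. One new bond has to be made, C3-O8, and no bond breaks outright. N7-C3 drops to a single bond, C9-O8 drops to a single bond, and C4-C9 rises to a double bond. The product carries no formal charges and has a five-membered ring of N7, C3, O8, C9 and C4, in which O8 links C3 to C9. Geometries from B3LYP-D3(BJ)/def2-SVP; on them electronic energies in the gas phase, barriers from the reactant at its lowest located minimum. Between M06-2X/def2-TZVP and ωB97M-V/def2-TZVP this step's barrier moves by -2.7 kcal/mol: from 9.7 kcal/mol to 7.0 kcal/mol. Computed alike, 55 steps of its class show a median move of -2.7 kcal/mol; the middle eight tenths reach from -2.9 kcal/mol to -2.1 kcal/mol: this step lies inside that span. The barrier at ωB97M-V/def2-TZVP of a next step computed alike is estimated by its barrier at M06-2X/def2-TZVP with the class's median added, give or take 0.6 kcal/mol: of the steps counted, eight of ten or more bear that out. This step's own barriers, 9.7 kcal/mol at M06-2X/def2-TZVP and 7.0 kcal/mol at ωB97M-V/def2-TZVP, differ by 2.7 kcal/mol; the sum with the median is 7.0 kcal/mol, 0.0 kcal/mol the distance left: within the allowance. The 55 steps counted include this step.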